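`N[C:2]1=[CH:3]O[CH2:9][CH2:6][NH:7]1`

What does this step do to its bonds, and what margin does the barrier of a further step of its class call for? An amino group sits on C2 and the ring oxygen on C3, the two ends of the carbon-carbon double bond in the reaction `N[C:2]1=[CH:3]O[CH2:9][CH2:6][NH:7]1>>N/[C:2]([C@@H:3]1O[CH2:9]1)=[NH+:7]/[CH2-:6]`. The steps of one class all share one pattern of changing bonds between the same elements; in this step a carbon-carbon bond forms, a carbon-carbon bond breaks, a carbon-nitrogen single bond becomes a double bond and a carbon-carbon double bond becomes a single bond; the members are steps that start from one molecule, taken from a public data set and computed anew. Membership goes by the changing bonds and by which of them share an atom, not by what else the molecule bears; the largest member has 9 non-hydrogen atoms. The reactant `N[C:2]1=[CH:3]O[CH2:9][CH2:6][NH:7]1` is a neutral six-membered ring: from C3 it runs through the oxygen to the methylene carbons C9 and C6, then to N7, which bears one hydrogen and closes the ring on C2. C2 carries two nitrogens, and C3 one hydrogen. The methylene carbon C9 changes its carbon partner: the C9-C6 bond breaks and the C9-C3 bond forms. The C2-C3 bond drops to a single bond. New in the product `[CH2-:6]/[NH+:7]=[C:2](/N)[C@H:3]1[CH2:9]O1` is a three-membered ring of C3, C9 and the oxygen, in which C3 is a stereocentre bearing one hydrogen and C2, and C9 is a methylene group. C2 now bears the amino group, that ring and a double bond to N7. N7 bears one hydrogen and a positive formal charge, and it is bonded to C6, a methylene end with a negative formal charge and no other heavy-atom neighbour. In this class one molecule passes through the saddle point; level, geometries and harmonic frequencies: B3LYP-D3(BJ)/def2-SVP; an ideal gas, 298.15 K, 1 atm; barriers count from the minimum at the reactant end of the path. The Gibbs free energy of activation is the electronic barrier plus the changes in zero-point energy and thermal enthalpy, plus the entropy term, which is minus the temperature times the change in entropy. This step's barrier is 87.0 kcal/mol in electronic energy and 83.1 kcal/mol in free energy: a correction of -3.9 kcal/mol. One molecule keeps its translation and nearly all its rotation: the entropy term alone comes to -0.6 kcal/mol. Counted over 36 of the class's steps, the correction has a median of -2.3 kcal/mol; the middle four fifths reach from -3.8 kcal/mol to -0.8 kcal/mol; the step told here lies under that range. An estimate for a further step of the class: its electronic barrier with 2.3 kcal/mol taken off, give or take 1.5 kcal/mol; at least four counted steps in five bear that out. Tried on this step: 87.0 kcal/mol with 2.3 kcal/mol taken off comes to 84.7 kcal/mol; the calculation gives 83.1 kcal/mol: 1.6 kcal/mol off, outside the margin.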